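`CC(=O)OC[N+:6]([BH-:4](C)C)=[CH2:7]>>CC(=O)OC[N:6]([B:4](C)C)[CH3:7]`

`CC(C)C[N+:6]([BH-:4](C)C)=[CH2:7]>>CC(C)C[N:6]([B:4](C)C)[CH3:7]`

Read from left to right, both reactions drawn here are of one class: each is a hydride shift from boron to carbon in the Lewis adduct of a borane and an imine.

What stays the same in both reactions is the reacting part of the molecule. In the acetoxymethyl member and the isobutyl member alike, N6 carries a positive formal charge and a double bond to the methylene carbon C7. N6 is also joined by a single bond to B4, which carries a negative formal charge, two methyl groups and the hydrogen H4. In both reactions H4-C7 forms and B4-H4 breaks, and C7-N6 drops to a single bond. The one group that is changed is the third substituent on N6, the atom that links B4 and C7. It is an acetoxymethyl group in the acetoxymethyl member and an isobutyl group in the isobutyl member. Each reaches N6 through a methylene carbon. Beyond that carbon, the acetoxymethyl group has an oxygen bearing an acetyl group, and the isobutyl group has a carbon bearing two methyl groups. Each product is a neutral molecule in which C7 has become a methyl group on N6, and B4 keeps its two methyl groups and its single bond to N6, with the changed group still in place on N6.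

A gap is called only where it is larger than 1.0 kcal/mol; the barriers are told at B3LYP-D3(BJ)/def2-SVP, in the gas phase, all of them; each structure is optimised at B3LYP-D3(BJ)/def2-SVP, and the harmonic frequencies are computed on it at the same level; a barrier means, for both members, the height above the reactant at its lowest located minimum; the free energies are for 298.15 K, each molecule taken as an ideal gas at 1 atm.

For the acetoxymethyl member the barrier in electronic energy is 25.4 kcal/mol, for the isobutyl member it is 28.0 kcal/mol: the acetoxymethyl member has the lower one, by 2.6 kcal/mol.

In free energy the barrier is 25.6 kcal/mol for the acetoxymethyl member and 26.6 kcal/mol for the isobutyl member; with 1.0 kcal/mol between the two, the barriers are too close to call.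

With the change of the kind of energy the acetoxymethyl member's barrier moves by +0.2 kcal/mol and the isobutyl member's by -1.4 kcal/mol; the gap between the two, counted as the isobutyl member's barrier less the acetoxymethyl member's, changes from +2.6 kcal/mol to +1.0 kcal/mol, by 1.6 kcal/mol.

Among 115 counted pairs that 80 reactions of the class form, a barrier's move has a median size of 0.7 kcal/mol, a gap's move one of 0.6 kcal/mol, and eight of ten gaps move by no more than 1.3 kcal/mol; counted over the 75 pairs whose gap is called in electronic energy: the same order in free energy in 66, the other order in none, too close to call in 9; this pair is one of those counted.

With a further pair of the class in view, the gap in electronic energy carries over to free energy as it is, within 1.3 kcal/mol in eight cases of ten; the barriers themselves move somewhat further: 0.7 kcal/mol in the median against 0.6 kcal/mol, less than twice as far; what is counted is how the change of the kind of energy carries through a pair, not the error of the harmonic treatment.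

This pair's own move of the gap, 1.6 kcal/mol, lies beyond the 1.3 kcal/mol of eight in ten; the acetoxymethyl member has the lower barrier in electronic energy; in free energy the two are too close to call.

How often such an estimate holds was counted on some computed cases of the class; for further cases it may hold less often.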